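`[CH2:4]=[S+:3][O-:2].O=C/[CH:6]=[CH:5]/c1ccco1`

How high is the barrier of this step, and how much does that number depend on the level of theory?

The bonds change in a ring of five reacting atoms at the saddle point, C4, S3, O2, C5 and C6, and they belong to this reaction: `[CH2:4]=[S+:3][O-:2].O=C/[CH:6]=[CH:5]/c1ccco1>>O=C[C@H:6]1[CH2:4][S:3][O:2][C@@H:5]1c1ccco1`. The step drawn here, read from left to right, is a 1,3-dipolar cycloaddition of a sulfine (a thiocarbonyl oxide) to an alkene.

Read the left side atom by atom. C4 carries two hydrogens and a double bond to S3; S3 bears a formal positive charge and O2 a formal negative one. In the other molecule, C6 carries the formyl group and C5 the furan ring, with the double bond C6-C5 between them. Now the right side: C4 is joined to C6 and O2 to C5, so a ring closes. Two bonds form, C4-C6 and O2-C5. C4-S3 drops to a single bond, and C6-C5 drops to a single bond. The saddle point between the two sides is endo, with the formyl group as the reference group, and s-cis.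

The saddle point and the minima on both sides were optimised at B3LYP-D3(BJ)/def2-SVP, and every other level here is a single point on those geometries. Two questions stand open. What does each of the other levels do to the barrier? And how high is the barrier at each of them? Barriers are counted from the separated molecules; unless something else is named they are given in electronic energy, in the gas phase, at B3LYP-D3(BJ)/def2-SVP.

Begin with the level that shares the first part of its name with the geometry's level. Going from B3LYP-D3(BJ)/def2-SVP to B3LYP/6-31G(d)//B3LYP-D3(BJ)/def2-SVP, in electronic energy in the gas phase, raises the barrier, counted from the separated molecules, by 9.1 kcal/mol. The next level shares its basis set with the geometry's level. Going from B3LYP-D3(BJ)/def2-SVP to PBE0-D3(BJ)/def2-SVP//B3LYP-D3(BJ)/def2-SVP, in electronic energy in the gas phase, moves the barrier, counted from the separated molecules, by 0.6 kcal/mol, which counts as about the same. Two levels with a common stem in their names remain, each with a basis set of its own. Going from B3LYP-D3(BJ)/def2-SVP to ωB97M-V/def2-TZVP//B3LYP-D3(BJ)/def2-SVP, in electronic energy in the gas phase, raises the barrier, counted from the separated molecules, by 11.4 kcal/mol. The second of the pair comes next. Going from B3LYP-D3(BJ)/def2-SVP to ωB97X-D/6-311+G(d,p)//B3LYP-D3(BJ)/def2-SVP, in electronic energy in the gas phase, raises the barrier, counted from the separated molecules, by 8.0 kcal/mol.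

Now the barriers themselves, with the geometry's own level at the head and the others in the same order. On the geometries optimised at B3LYP-D3(BJ)/def2-SVP, the saddle point's and those of the minima on both sides, the barrier in electronic energy above the separated molecules in the gas phase comes to 5.8 kcal/mol at B3LYP-D3(BJ)/def2-SVP, 14.9 kcal/mol at B3LYP/6-31G(d), 5.2 kcal/mol at PBE0-D3(BJ)/def2-SVP, 17.2 kcal/mol at ωB97M-V/def2-TZVP and 13.8 kcal/mol at ωB97X-D/6-311+G(d,p).

What about the two ends of the path, the reactants against the product? The starting value is a -34.7 kcal/mol reaction energy in electronic energy between the separate, relaxed molecules of the two sides at B3LYP-D3(BJ)/def2-SVP in the gas phase. Next stands a -24.9 kcal/mol reaction energy in electronic energy between the separate, relaxed molecules of the two sides at B3LYP/6-31G(d)//B3LYP-D3(BJ)/def2-SVP in the gas phase. Then comes a -42.4 kcal/mol reaction energy in electronic energy between the separate, relaxed molecules of the two sides at PBE0-D3(BJ)/def2-SVP//B3LYP-D3(BJ)/def2-SVP in the gas phase. The pair with the common stem brings a -28.2 kcal/mol reaction energy in electronic energy between the separate, relaxed molecules of the two sides at ωB97M-V/def2-TZVP//B3LYP-D3(BJ)/def2-SVP in the gas phase and a -34.8 kcal/mol reaction energy in electronic energy between the separate, relaxed molecules of the two sides at ωB97X-D/6-311+G(d,p)//B3LYP-D3(BJ)/def2-SVP in the gas phase.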